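Notes for later, straight from the drawing. In propene, `C=[CH:3]C`, the reacting carbon C3 is the middle one: it carries H3 and a methyl group, and its double bond runs to a methylene end. In the partner, `C[N:2](O)[C:9](=O)O`, the reacting nitrogen N2 carries a methyl group and a hydroxyl group, and its third bond runs to C9, a carbon with a doubly bonded oxygen and a hydroxyl group of its own. The products as drawn are `C=[C:3](C)[N:2](C)O` and `O=[CH:9]O`. A carbon-hydrogen bond forms, a carbon-nitrogen bond forms, a carbon-hydrogen bond breaks and a carbon-nitrogen bond breaks: this step and the other members of its class, steps that start from two molecules, taken from a public data set and computed anew, share this pattern of bonds. The sorting looks at the changing bonds and at which of them share an atom, at nothing beyond in the molecules; the members hold up to 9 non-hydrogen atoms. Two atoms change places here, H3 and N2, and they swap between the same two carbons. On the hydrogen's side, C3-H3 breaks and C9-H3 forms. On the nitrogen's side, N2-C9 breaks and N2-C3 forms. Each of the reacting atoms C3, C9, N2 and H3 stands in two of the changing bonds, and at the saddle point they form a ring of four atoms. What is new in the products: C3 now bears N2 in the place of H3, and C9 now bears the former H3 in the place of N2, which makes that product formic acid. The geometries come from B3LYP-D3(BJ)/def2-SVP; the barriers, electronic energies in the gas phase, count from the separated molecules. From B3LYP/def2-SVP to B3LYP-D3(BJ)/def2-SVP this step's barrier goes from 94.2 kcal/mol to 86.2 kcal/mol: by -8.0 kcal/mol. The class's own record, 60 steps computed alike: a median move of -6.4 kcal/mol, eight of ten from -8.8 kcal/mol to -4.9 kcal/mol: this step lies inside that span. What carries over to a next step computed alike is the barrier at B3LYP/def2-SVP plus the class's median, with an allowance of 2.4 kcal/mol, as an estimate of the barrier at B3LYP-D3(BJ)/def2-SVP: in the class itself that held for eight of ten or more of the steps. Left as it stands, this step's 94.2 kcal/mol at B3LYP/def2-SVP lies 8.0 kcal/mol from its barrier at B3LYP-D3(BJ)/def2-SVP; once the median is added the distance is 1.6 kcal/mol (the sum: 87.8 kcal/mol): within the allowance. The 60 steps counted include this step.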